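Before any number is trusted, look at what the drawing alone says. In the reactant `C/[N:8]=[C:1](/C)[C:5](O)(O)[OH:2]` the nitrogen N8 carries a methyl group and is joined by a double bond to C1. C1 bears a methyl group of its own and is bonded to C5. C5 holds three hydroxyl groups, and one of them is O2. In the product `C[N:8]1[C@@:1](C)([OH:2])[C:5]1(O)O` that hydroxyl group stands on C1, and N8, C1 and C5 make up a three-membered ring.

What has to happen to get from one drawing to the other? C5-N8 forms. C1-O2 forms as well. C5-O2 breaks. C1-N8 drops to a single bond. The hydroxyl group thus passes from one carbon to its neighbour while the nitrogen closes onto the carbon that gives it up. At the saddle point the reacting atoms N8, C1, C5 and O2 form a ring of four atoms.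

How high is the climb to that saddle point? And how far does the answer depend on the level that is asked? A barrier means nothing until its conventions are fixed, and here the level is B3LYP-D3(BJ)/def2-SVP in the gas phase and the energies are given in electronic energy, unless something else is named; a barrier is counted from the minimum at the reactant end of the path. The saddle point and the minima on both sides were optimised at that level; every other level is a single point on those structures.

Start with the level of the geometries itself, where the search finds a barrier of 64.2 kcal/mol in electronic energy above the minimum at the reactant end of the path at B3LYP-D3(BJ)/def2-SVP in the gas phase. What does the product end cost? The path ends with a reaction energy of 14.0 kcal/mol in electronic energy between the minima at the two ends of the path at B3LYP-D3(BJ)/def2-SVP in the gas phase.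

Next question: what is the part of the dispersion term in this barrier? Leaving the term out gives a barrier of 64.4 kcal/mol in electronic energy above the minimum at the reactant end of the path at B3LYP/def2-SVP//B3LYP-D3(BJ)/def2-SVP in the gas phase. Put as a shift, at B3LYP-D3(BJ)/def2-SVP, in electronic energy, the D3(BJ) dispersion term moves the barrier, counted from the minimum at the reactant end of the path, by 0.2 kcal/mol, which counts as about the same. For the two ends of the path this level has a reaction energy of 13.6 kcal/mol in electronic energy between the minima at the two ends of the path at B3LYP/def2-SVP//B3LYP-D3(BJ)/def2-SVP in the gas phase.

The remaining level differs in its functional and in its basis set alike. What does it say of the same saddle point? The single points yield a barrier of 68.6 kcal/mol in electronic energy above the minimum at the reactant end of the path at M06-2X/def2-TZVP//B3LYP-D3(BJ)/def2-SVP in the gas phase, and between the ends they yield a reaction energy of 12.6 kcal/mol in electronic energy between the minima at the two ends of the path at M06-2X/def2-TZVP//B3LYP-D3(BJ)/def2-SVP in the gas phase. Set against the level of the geometries, in electronic energy in the gas phase, the change from B3LYP-D3(BJ)/def2-SVP to M06-2X/def2-TZVP//B3LYP-D3(BJ)/def2-SVP raises the barrier, counted from the minimum at the reactant end of the path, by 4.4 kcal/mol.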